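A: Two bonds carry this step: in `C[N@@+:9](c1cccnc1)([CH2:8][C:5]#[CH:7])[O-:6]>>C[N:9](c1cccnc1)[O:6][CH:7]=[C:5]=[CH2:8]`, C7-O6 forms and C8-N9 breaks.

B: How do you name it?

A: As drawn, from left to right, this step is a [2,3] shift of propargylamine N-oxides to O-allenyl hydroxylamines.

B: What sits on the reacting atoms?

A: N9 bears the formal plus charge and carries a methyl group, a pyridine ring joined through a ring carbon, and O6, which bears the formal minus charge. C8 is a methylene between N9 and C5. C7 is the terminal alkyne carbon, triple-bonded to C5.

B: Does the carbon chain change as well?

A: Yes. In the product, C7, C5 and C8 make up an allene, with O6 on C7. C5-C8 gains double-bond character, and C7-C5 goes from triple to double as drawn.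

B: That leaves open questions. Does O6 reach C7 while C8-N9 is still largely intact, or does C8-N9 go ahead of it? And where does the charge move?

A: Take the geometry. The breaking bond starts with C8-N9 at 1.54 Å at the reactant end of the path, and the new bond ends with C7-O6 at 1.39 Å at the product end of the path. The saddle structure shows lengths of 2.60 Å for C7-O6 and 2.06 Å for C8-N9 at the transition state.

B: Is it a true saddle point, and which motion does it describe?

A: It has a single imaginary frequency of 106i cm-1. In that motion, C7-O6 makes up 79% of the stretching of the two forming and breaking bonds in the imaginary mode, and C8-N9 makes up 21% of the stretching of the two forming and breaking bonds in the imaginary mode. For what comes next, bond orders are Wiberg bond orders in the IAO basis and charges are IAO charges, at B3LYP-D3(BJ)/def2-SVP.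

B: Then how far has each bond come?

A: C7-O6 has made 12% of its change in bond order at the transition state, and C8-N9 has made 52% of its change in bond order. C8-N9 is further along than C7-O6 at the transition state.

B: Where does that put the structure between reactant and product?

A: The saddle point is early, and on average the two forming and breaking bonds stand at 32% of their change in bond order at the transition state.

B: What about the charge on the atoms of the two bonds?

A: The oxygen has O6 with a charge of -0.69 e at the reactant end of the path and O6 with a charge of -0.49 e at the transition state. The methylene carbon has C8 with a charge of -0.16 e at the reactant end of the path and C8 with a charge of -0.28 e at the transition state.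

B: How high is the barrier?

A: First the convention: energies are given in free energy (low modes after Grimme, 1 atm) at M06-2X/def2-TZVP//B3LYP-D3(BJ)/def2-SVP in the gas phase and a barrier is counted from the reactant at its lowest located minimum, unless something else is named. The calculation gives a 22.1 kcal/mol barrier at M06-2X/def2-TZVP//B3LYP-D3(BJ)/def2-SVP in the gas phase, in free energy (low modes after Grimme, 1 atm), above the reactant at its lowest located minimum.

B: And where does the step end?

A: The step closes with a -19.0 kcal/mol reaction energy at M06-2X/def2-TZVP//B3LYP-D3(BJ)/def2-SVP in the gas phase, in free energy (low modes after Grimme, 1 atm), between the reactant and the product, each at its lowest located minimum.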